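The question is what barriers the four rival cycloaddition paths of the diene `C=CC(=C)Br` and the aldehyde `O=CC1CCC1` show, and how far the new bonds have come at each transition state.

The labelled reaction is `Br[C:7]([CH:4]=[CH2:1])=[CH2:2].C1CC([CH:6]=[O:9])C1>>Br[C:7]1=[CH:4][CH2:1][C@H:6](C2CCC2)[O:9][CH2:2]1`. C7 carries the bromine and is bonded to the diene terminus C2. C4, the other inner diene carbon, carries hydrogen and is bonded to the terminus C1. The carbonyl carbon C6 carries the cyclobutyl group, and O9 is bonded to C6 alone. Each product is a ring of six atoms that holds O9.

The fork lies in which terminus takes which end of the carbonyl group. The para paths form C1-C6 and C2-O9, and exo para leads to `Br[C:7]1=[CH:4][CH2:1][C@H:6](C2CCC2)[O:9][CH2:2]1`, endo para to `Br[C:7]1=[CH:4][CH2:1][C@@H:6](C2CCC2)[O:9][CH2:2]1`. These are mirror images, and the hand drawn is arbitrary, since each path gives both enantiomers of its product. The meta paths form C2-C6 and C1-O9, and both lead to `Br[C:7]1=[CH:4][CH2:1][O:9][C@H:6](C2CCC2)[CH2:2]1`. Each pair then divides by name into exo and endo, with cyclobutyl as the reference group. On every path C4-C7 rises to a double bond. C1-C4 drops to a single bond, C2-C7 drops to a single bond and C6-O9 drops to a single bond.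

The forecaster reasoned that the size of the bromine on C7 would decide the matter. It thought that a para path would keep C6 and its cyclobutyl group remote from the bromine. The forecaster expected that a meta path would bring C6 right beside the bromine. It thought that an endo arrangement would bring the cyclobutyl group into contact with the diene hydrogens. The forecaster expected that the barriers would rise from exo para through endo para and exo meta to endo meta.

For the energies, unless the sentence names something else, read every energy as electronic energy at ωB97M-V/def2-TZVP on geometries from B3LYP-D3(BJ)/def2-SVP in the gas phase and every barrier as measured from the separated molecules. The blind forecast that the barriers would rise in the order the exo para path, the endo para path, the exo meta path and the endo meta path does not hold: in rising order of the barrier in electronic energy above the separated molecules at ωB97M-V/def2-TZVP//B3LYP-D3(BJ)/def2-SVP in the gas phase: the endo meta path, 23.5 kcal/mol; the exo meta path, 25.1 kcal/mol, and the endo para path, 25.7 kcal/mol, about the same; the exo para path, 27.2 kcal/mol.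

Now the transition states. Here by bond order is meant the Wiberg bond order in the IAO basis, at B3LYP-D3(BJ)/def2-SVP. The transition state is central in all four paths.

Begin with exo para, where C1-C6 and C2-O9 are the new bonds. There C1-C6 has covered 44% of the way to its product bond order at the transition state of the exo para path, and C2-O9 has covered 39% of the way to its product bond order. C1-C6 and C2-O9 are about equally far along at the transition state of the exo para path, and this path shows a synchronicity of 0.94 at the transition state of the exo para path.

Endo meta has C2-C6 and C1-O9 as its new bonds. Here C2-C6 has covered 47% of the way to its product bond order at the transition state of the endo meta path, and C1-O9 has covered 37% of the way to its product bond order. This path shows a synchronicity of 0.89 at the transition state of the endo meta path.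

Exo meta makes the same two bonds. For this path C2-C6 has covered 46% of the way to its product bond order at the transition state of the exo meta path, and C1-O9 has covered 36% of the way to its product bond order. Its transition state has a synchronicity of 0.88 at the transition state of the exo meta path.

Endo para returns to C1-C6 and C2-O9. Along this path C1-C6 has covered 46% of the way to its product bond order at the transition state of the endo para path, and C2-O9 has covered 41% of the way to its product bond order. The path comes to a synchronicity of 0.94 at the transition state of the endo para path.

Now set the two meta paths side by side. The endo meta path is favoured over the exo meta path, of the paths computed, and the barrier in electronic energy above the separated molecules at ωB97M-V/def2-TZVP//B3LYP-D3(BJ)/def2-SVP in the gas phase of the endo meta path lies 1.6 kcal/mol below that of the exo meta path. Against the endo para path, the barrier in electronic energy above the separated molecules at ωB97M-V/def2-TZVP//B3LYP-D3(BJ)/def2-SVP in the gas phase of the endo meta path lies 2.2 kcal/mol below that of the endo para path. Against the exo para path, the barrier in electronic energy above the separated molecules at ωB97M-V/def2-TZVP//B3LYP-D3(BJ)/def2-SVP in the gas phase of the exo para path lies 3.7 kcal/mol above that of the endo meta path. The series as a whole spans a range of 3.7 kcal/mol between the lowest and the highest value of the barrier in electronic energy above the separated molecules at ωB97M-V/def2-TZVP//B3LYP-D3(BJ)/def2-SVP in the gas phase in the series.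

The products remain to be compared: in rising order of the reaction energy in electronic energy between the separate, relaxed molecules of the two sides at ωB97M-V/def2-TZVP//B3LYP-D3(BJ)/def2-SVP in the gas phase: the endo meta path, -29.7 kcal/mol, and the exo meta path, -29.7 kcal/mol, and the endo para path, -29.3 kcal/mol, and the exo para path, -29.3 kcal/mol, about the same.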